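`[Pd+:4]([c:2]1sc(cn1)CN1CCn2c(c(c(c21)[N+](=O)[O-])OCC)C)(<-[OH:3][B-:1]([c:5]1sccc1)(O)O)<-[P:6](C1CCCCC1)(C1CCCCC1)C1CCCCC1`

We start with the aryl groups: a thiazolyl ring sits on Pd4 through C2, and a thienyl ring sits on B1 through C5. Here is the step: `[Pd+:4]([c:2]1sc(cn1)CN1CCn2c(c(c(c21)[N+](=O)[O-])OCC)C)(<-[OH:3][B-:1]([c:5]1sccc1)(O)O)<-[P:6](C1CCCCC1)(C1CCCCC1)C1CCCCC1>>[Pd:4](<-[P:6](C1CCCCC1)(C1CCCCC1)C1CCCCC1)(<-[OH:3][B:1](O)O)([c:2]1ncc(CN2c3c(c(c(n3CC2)C)OCC)[N+](=O)[O-])s1)[c:5]1sccc1` The step is the transmetalation of an aryl boronate to palladium. Pd4 also holds P6 and O3, and O3 links across to B1, which carries further hydroxyl groups and a negative charge. The energies and structures were produced by a neural network potential, OrbMol v2. P6 belongs to tricyclohexylphosphine. A fused ring system bearing nitro, ethoxy and methyl groups hangs from the thiazolyl ring through a methylene link. C5 already touches Pd4 at the start, though the drawing shows no bond between the two. Pd4-C5 forms and C5-B1 breaks. This is one step of the cycle, from a complex treated as already formed.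

The forecaster took palladium, formally cationic and carrying a strongly donating phosphine and the thiazolyl ring, as a good acceptor for the electron-rich thienyl group, and read the negatively charged boronate as having its bond to C5 already polarised and weakened. The start looked well organised, with O3 bridging palladium and boron and C5 already against Pd4 opposite the phosphine, so the step seemed mainly a slide of C5 from boron onto palladium within the ring of Pd4, O3, B1 and C5, and the barrier was judged low. It was still not taken as vanishing, because ion-pair-like attraction held the start together and the site opposite the phosphine was thought to resist tight bonding. The step was judged clearly downhill, as charge separation collapsed into a neutral palladium centre with a real carbon bond and neutral trigonal boric acid held through O3. The gain was thought limited, though, since the aryl groups ended cis and boric acid was only a weak donor opposite the thiazolyl ring. An exothermic step suggested an early to central saddle point, with the forming bond still stretched and the breaking bond only moderately extended.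

Now we turn to the energies. Gas-phase electronic energy is meant, counted from the starting minimum. We find a saddle point 7.6 kcal/mol above the start. The path was traced from one initial conformer. The guess of 9.0 kcal/mol for the barrier was 1.4 kcal/mol too high. We also read off a return barrier of 16.2 kcal/mol. Counted from the start, the final form is 8.6 kcal/mol lower. The guess of -16.0 kcal/mol for end minus start ended up 7.4 kcal/mol too low. The potential was built to copy ωB97M-V with def2-TZVPD.

Next we trace the atoms around the metal on the board. At the top the four atoms on Pd4 pair off, C5 across from P6 and O3 across from C2. At the top the angle C2-Pd4-O3 comes to 169°; it is 172° at the outset and 173° at the finish. We follow the forming bond first. Pd4-C5 measures 2.11 Å at the top, against 2.32 Å at the outset and 2.04 Å at the finish. The forecast of 2.25 Å for the forming bond at the saddle point proved 0.14 Å too long. Then we follow the breaking bond. At the outset C5-B1 is 1.66 Å, at the top 2.01 Å. The guess for the breaking bond at the transition state, 1.85 Å, was 0.16 Å too short. We watch the thienyl carbon as it slides between the metal and boron. The angle Pd4-C5-B1 is 86° at the outset and 81° at the top. At the outset Pd4-O3 is 2.13 Å, at the top 2.15 Å. Boron tells its own story through its oxygens. The total of the angles between the oxygens at B1 is 328° at the outset, 343° at the top and 360° at the finish.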